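Which bonds have to be made and which broken in `C1CC1[N+:4](=[CH2:6])[O-:8].C[C:5]#[CH:1]>>C[C:5]1=[CH:1][CH2:6][N:4](C2CC2)[O:8]1`?

The step drawn here, read from left to right, is a 1,3-dipolar cycloaddition of a nitrone to an alkyne.

Two bonds form: C6-C1 and O8-C5. None is drawn as broken outright. Two multiple bonds give up one order each instead: C6-N4 drops to a single bond, and C1-C5 drops from a triple to a double bond.

What stands at the reacting atoms of the nitrone? In `[CH2:6]=[N+:4]([O-:8])C1CC1`, N4 bears a positive formal charge and O8 a negative one. N4 is bonded to O8, to C6 and to a cyclopropyl group, a three-membered carbon ring attached through one of its carbons. C6 is a methylene end with two hydrogens.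

What stands at the reacting atoms of the alkyne? The partner `[CH:1]#[C:5]C` is propyne. C5 carries a methyl group, and C1 is the terminal carbon, carrying one hydrogen.

Which end meets which? The methylene carbon C6 attaches to the hydrogen-bearing C1, and the oxygen O8 attaches to the methyl-bearing C5. At the saddle point, the reacting atoms C1, C5, O8, N4 and C6 form a ring of five atoms.

What is new in the product `C[C:5]1=[CH:1][CH2:6][N:4](C2CC2)[O:8]1`? The two new bonds close a five-membered ring, and the formal charges on N4 and O8 are gone. C5 now bears O8 and the methyl group, C1 bears C6 and its one hydrogen, and N4 keeps the cyclopropyl group.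

Gas phase, electronic energies, barriers from the separated molecules; the geometries come from B3LYP-D3(BJ)/def2-SVP.

9.3 kcal/mol at B3LYP-D3(BJ)/def2-SVP, 14.0 kcal/mol at ωB97M-V/def2-TZVP: this step's barrier moves by +4.7 kcal/mol between the two.

The 194 steps of its class computed alike show +4.8 kcal/mol in the median for that change, eight of ten between +3.5 kcal/mol and +5.6 kcal/mol: this step lies inside that span.

For a next step of this class computed alike: add the class's median to the barrier at B3LYP-D3(BJ)/def2-SVP and allow for 1.3 kcal/mol: so near the sum came to the barrier at ωB97M-V/def2-TZVP in eight of ten or more of these steps.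

Held against this step: the sum, 14.1 kcal/mol, lies 0.1 kcal/mol from the barrier at ωB97M-V/def2-TZVP, 14.0 kcal/mol: inside the allowance.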